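Start with the two partners as drawn. In `CC(C)(C)[N+:3](=[CH2:5])[O-:2]` N3 carries a tert-butyl group, C5 is a bare methylene end, and O2 holds the negative formal charge beside the positive N3. In `NC(=O)[CH:9]=[CH2:4]` C9 carries the carbamoyl group and C4 is a bare methylene end. They end up as `CC(C)(C)[N:3]1[CH2:5][C@H:9](C(N)=O)[CH2:4][O:2]1`, a five-membered ring running N3, C5, C9, C4, O2, with the tert-butyl group still on N3 and the carbamoyl group still on C9.

The step drawn here, read from left to right, is a 1,3-dipolar cycloaddition of a nitrone to an alkene. C5-C9 forms and O2-C4 forms. C5-N3 drops to a single bond, and C9-C4 drops to a single bond. The transition state in question is exo, with the amide carbonyl group s-trans to the reacting C9-C4 double bond, and the reacting atoms form a ring of five there.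

What should this step cost, and what should it pay back? The forecaster expected the tert-butyl group on N3 to add some cost to any approach. The forecaster judged the step solidly exothermic. It expected the lost delocalization of the dipole and the lost conjugation on the amide side to temper that release.

Unless something else is named, barriers are counted from the separated molecules and given in electronic energy, in the gas phase, at ωB97M-V/def2-TZVP//B3LYP-D3(BJ)/def2-SVP. How high is the climb, then? The calculation arrives at a 9.7 kcal/mol barrier in electronic energy above the separated molecules at ωB97M-V/def2-TZVP//B3LYP-D3(BJ)/def2-SVP in the gas phase. The blind forecast of 14.0 kcal/mol for the barrier in electronic energy above the separated molecules at ωB97M-V/def2-TZVP//B3LYP-D3(BJ)/def2-SVP in the gas phase was 4.3 kcal/mol too high.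

The same structures can be rescored with other methods. With the saddle point and the minima on both sides kept as optimised at B3LYP-D3(BJ)/def2-SVP, the barrier in electronic energy above the separated molecules in the gas phase comes to 5.4 kcal/mol at B3LYP-D3(BJ)/def2-SVP, 5.0 kcal/mol at B3LYP-D3(BJ)/6-31G(d), 3.6 kcal/mol at PBE0-D3(BJ)/def2-SVP and 9.7 kcal/mol at ωB97M-V/def2-TZVP. Take the changes one at a time. Set against B3LYP-D3(BJ)/def2-SVP, B3LYP-D3(BJ)/6-31G(d)//B3LYP-D3(BJ)/def2-SVP moves the barrier, counted from the separated molecules, by 0.4 kcal/mol: the two values count as about the same; both barriers are in electronic energy in the gas phase. Set against B3LYP-D3(BJ)/def2-SVP, PBE0-D3(BJ)/def2-SVP//B3LYP-D3(BJ)/def2-SVP lowers the barrier, counted from the separated molecules, by 1.8 kcal/mol; both barriers are in electronic energy in the gas phase.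

Two solvents, each in two continuum models, come last. The barrier, counted from the separated molecules, rises by 3.2 kcal/mol on the way from the gas phase into a conductor-like polarizable continuum model of acetonitrile, at B3LYP-D3(BJ)/def2-SVP, in electronic energy, and the barrier, counted from the separated molecules, rises by 2.1 kcal/mol on the way from the gas phase into the SMD (solvation model based on density) continuum model of acetonitrile, at B3LYP-D3(BJ)/def2-SVP, in electronic energy. The other solvent comes next. The barrier, counted from the separated molecules, rises by 1.6 kcal/mol on the way from the gas phase into a conductor-like polarizable continuum model of toluene, at B3LYP-D3(BJ)/def2-SVP, in electronic energy, and the barrier, counted from the separated molecules, rises by 1.1 kcal/mol on the way from the gas phase into the SMD (solvation model based on density) continuum model of toluene, at B3LYP-D3(BJ)/def2-SVP, in electronic energy.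

That leaves the place where the step leads, the closed ring. The path shows a -19.5 kcal/mol reaction energy in electronic energy between the minima at the two ends of the path at B3LYP-D3(BJ)/def2-SVP in the gas phase. The path also shows a -26.2 kcal/mol reaction energy in electronic energy between the minima at the two ends of the path at ωB97M-V/def2-TZVP//B3LYP-D3(BJ)/def2-SVP in the gas phase. The step comes with a -35.3 kcal/mol reaction energy in electronic energy between the separate, relaxed molecules of the two sides at ωB97M-V/def2-TZVP//B3LYP-D3(BJ)/def2-SVP in the gas phase. The blind forecast of -30.0 kcal/mol for the reaction energy in electronic energy between the separate, relaxed molecules of the two sides at ωB97M-V/def2-TZVP//B3LYP-D3(BJ)/def2-SVP in the gas phase was 5.3 kcal/mol too high.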